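How far along its path does the saddle point of this step lie, and does the step go with its class?

Begin with the groups at the reacting atoms, which the reaction as drawn puts on view: `CO[C@H:5]1[C:8](=O)[CH:9]=[C:1]1c1cc(F)cc(F)c1>>CO/[CH:5]=[C:1](\c1cc(F)cc(F)c1)[CH:9]=[C:8]=O`. C5 carries a methoxy group, bound through its oxygen, and one hydrogen, and it is the stereocentre of the drawing. C8 carries the carbonyl oxygen and is bonded to C5 on one side and to C9 on the other. C9 carries one hydrogen and is double-bonded to C1. C1 carries the aryl group, a phenyl ring with two fluorine atoms, both meta to the point of attachment, and it is also bonded to C5. The methoxy group and the aryl group therefore stand on neighbouring carbons, and the carbonyl group stands next to both C5 and C9.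

Taken alone, the reactant is `CO[C@H]1C(=O)C=C1c1cc(F)cc(F)c1`, with four carbon atoms in its ring. The product is `CO/C=C(/C=C=O)c1cc(F)cc(F)c1`, an open chain.

As drawn, from left to right, this step is an electrocyclic ring opening of a cyclobutenone to a vinylketene.

Now read the bonds from one side of the arrow to the other. C8-C5 breaks, and it is the one bond that is lost outright. No new bond forms between atoms that were apart in the reactant. C8-C9 rises to a double bond. C1-C5 rises to a double bond. C9-C1 drops to a single bond.

Walk along the product to see what this leaves. The methoxy group remains on C5, which keeps its hydrogen and is now double-bonded to C1. C1 keeps the aryl group and is joined to C9 by a single bond. C9 keeps its hydrogen and is double-bonded to C8. C8 keeps its oxygen, so this carbon now has two double bonds, one to oxygen and one to C9. No atom moves from one carbon to another, and every group stays on the carbon that bore it in the reactant.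

The path runs from the saddle point down to both of these structures. Where on that path does the saddle point stand for the breaking bond C8-C5?

A bond's progress is the share made of its change in Wiberg bond order from end to end of the path; the energies, electronic, in the gas phase, at B3LYP-D3(BJ)/def2-SVP, count from the minimum at the reactant end of the path. 21.6 kcal/mol up to the saddle point, -2.0 kcal/mol from end to end of the path. The saddle point in numbers: C8-C5 2.08 Å (bond order 0.41). There the breaking bond has come 56% of its way; in its class, 632 steps computed alike, the median is 59% and eight of ten lie between 56% and 63%: this step lies at the lower edge of that span, within a point of its end. Cut in two at their median reaction energy, -1.5 kcal/mol, these steps part so: the half with the lower reaction energies has its saddle points at a median of 58%, the other half at 60%: in this class the bonds have come less far at the saddle points of the steps with the lower reaction energies; this step is of the half with the lower reaction energies. Taken class by class, 87 classes computed alike: the classes' saddle points lie at a median of 27% in the third with the most downhill median reaction energies (-107.9 kcal/mol to -31.5 kcal/mol), 39% in the middle third, 51% in the third at the uphill end (-9.5 kcal/mol to +39.7 kcal/mol); this step's class, at -1.5 kcal/mol, belongs to the last third; for related steps textbooks know this direction, the more downhill the earlier the saddle point, as the Hammond postulate. Within 4 points of the median of this step's class: there lie eight of ten or more of its steps, and so much a next step of the class has to allow for; less far the lower that next step's reaction energy.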